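Question: in `C[C@@H]1[C@@H](C)[C@H:6]2[CH:8]=[CH:3][C@@H:7]1[C:5](=O)[O:1]2>>O=[C:5]=[O:1].C[C@@H]1[C@@H](C)[CH:6]=[CH:8][CH:3]=[CH:7]1`, which bonds have to be made and which broken, and between which labelled atoms?

As drawn, from left to right, this step is a retro-Diels-Alder loss of carbon dioxide from the bicyclic adduct of a 2-pyrone and an alkene.

C7-C5 and C6-O1 have to be broken, and no pair of atoms is newly joined; what is made on the product side are double bonds between atoms already bonded. C7-C3 rises to a double bond, C8-C6 rises to a double bond and O1-C5 rises to a double bond, while C3-C8 drops to a single bond.

The reactant `C[C@@H]1[C@@H](C)[C@H:6]2[CH:8]=[CH:3][C@@H:7]1[C:5](=O)[O:1]2` is a bicyclic lactone in which the bridgehead carbons C6 and C7 are linked by three bridges of two atoms each. One bridge is the pair C3 and C8, each with one hydrogen; the second is the ester unit of O1 and C5; the third is a pair of neighbouring carbons, each carrying a methyl group. C6 bears one hydrogen and O1, and C7 bears one hydrogen and C5, which also carries the carbonyl oxygen. On the product side, `O=[C:5]=[O:1]` is carbon dioxide, with C5 between O1 and that carbonyl oxygen. The other product, `C[C@H]1C=CC=C[C@@H]1C`, is a six-membered carbocycle with two conjugated double bonds and a methyl group on each of two neighbouring ring carbons.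

The energies are electronic, in the gas phase; reaction energies are differences between the separate, relaxed molecules of the two sides; only the level of the energy changes: the geometries are those of B3LYP-D3(BJ)/def2-SVP. This step's reaction energy is -2.0 kcal/mol at B3LYP-D3(BJ)/def2-SVP and -0.6 kcal/mol at ωB97M-V/def2-TZVP; the shift is +1.4 kcal/mol. Among the 384 steps counted for this class, the shift has its median at +1.5 kcal/mol; +0.7 kcal/mol to +2.7 kcal/mol holds eight of ten; this step, one of those counted, lies inside that span. Given a further step of the class, add 1.5 kcal/mol to its reaction energy at B3LYP-D3(BJ)/def2-SVP to estimate the one at ωB97M-V/def2-TZVP, allowing 1.2 kcal/mol, as far as that span reaches from the median; the margin tells how well the one level can stand in for the other in this class, not how accurate either is. Worked on this step, -2.0 kcal/mol plus 1.5 kcal/mol makes -0.5 kcal/mol; the calculation at ωB97M-V/def2-TZVP has -0.6 kcal/mol, a gap of 0.1 kcal/mol, inside the margin.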